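Let us begin with what the forecaster could see: the drawn structures, the two bonds that change, and the question asked. The numbers of the calculation stayed hidden from it. We put the same drawing on the board: `[C@H]1([N:7]2C(CO)(CO1)CO[C@@H]2c1ccc(cc1)F)c1ccc(F)cc1.[Br:3][CH2:6]C=C>>C=C[CH2:6][N@+:7]12[C@@H](c3ccc(F)cc3)OC[C@@]1(CO)CO[C@@H]2c1ccc(F)cc1.[Br-:3]`. As drawn, the step is an SN2 attack on an alkyl halide by a tertiary amine.

The substrate is built from two five-membered rings that share a carbon and a nitrogen. Each ring holds one oxygen, and each carries a fluorophenyl group on the carbon between that oxygen and the nitrogen. The shared carbon carries a hydroxymethyl group. N7 is the shared nitrogen, bonded to three carbons. C6 is the methylene carbon of the allyl bromide, bonded to Br3. On the product side N7-C6 forms, C6-Br3 breaks, N7 bears a formal positive charge and Br3 stands as bromide.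

Now the forecaster's thinking. The forecaster reasoned that two neutral partners would become an ammonium ion and a bromide ion. It argued that nothing around them would stabilise that growing separation of charge. The forecaster thought the carbons flanking N7 would raise the barrier. It reasoned that the two ring oxygens would weaken the lone pair as well. The forecaster expected some relief from the bicyclic frame, which should tie its substituents back. It argued that the allyl group would help too, with its pi system stabilising the carbon under attack. The forecaster reasoned that bromide might gain some support from the hydroxymethyl group. The forecaster expected a late transition state, with the carbon-bromine bond stretched beyond its normal length. It expected the forming nitrogen-carbon bond to be somewhat long because of the groups around N7.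

Behind both geometries and energies stands a neural network potential, OrbMol v2. Gas-phase free energy (1 atm, 298 K, Grimme's treatment of low modes) is meant, counted from the complex of the two partners, if nothing else is said.

How high is the climb? We arrive at a barrier of 44.5 kcal/mol. The blind guess of 27.0 kcal/mol for the barrier lies 17.5 kcal/mol under the calculated value. The path was followed from a single starting conformer.

Now we turn to the saddle point and its two changing bonds. Charges and Wiberg bond orders come from GFN2-xTB. The saddle point carries a bond order of 0.38 for N7-C6 in the transition state and an N7-C6 distance of 1.96 Å at the transition state. The forecast of 2.05 Å for N7-C6 is 0.09 Å longer than the calculated value. The product has N7-C6 measuring 1.51 Å in the path's last minimum.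

On the bromine side, the reactant has C6-Br3 of length 1.96 Å in the path's first minimum. The saddle point carries a bond order of 0.41 for C6-Br3 in the transition state and a C6-Br3 distance of 2.66 Å at the transition state. The guess of 2.55 Å for C6-Br3 is 0.11 Å shorter than the calculated value. The potential was fitted to ωB97M-V in def2-TZVPD.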